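In `C=[C:7](C)[CH2:8]/[C:5](NN)=[N:6]/C>>C=[C:7](C)[N:6](C)[C:5](NN)=[CH2:8]`, which bonds have to change, and what barrier does the step have?

N6-C7 forms, and C7-C8 breaks. The bonds that change in this step: a carbon-nitrogen bond forms, a carbon-carbon bond breaks, a carbon-carbon single bond becomes a double bond and a carbon-nitrogen double bond becomes a single bond; the members of its class, steps that start from one molecule, drawn from a public data set and recomputed here, share this pattern. Of a structure only the changing bonds, and which of them have an atom in common, decide on membership; 10 non-hydrogen atoms is the largest member's size.

The reactant is an open chain. C5 carries a hydrazino group, a double bond to N6, and the methylene carbon C8. N6 bears a methyl group beside that double bond. C8 is a methylene link, joined to C5 on one side and to C7 on the other. C7 is the substituted alkene carbon of an isopropenyl group: it bears a methyl group and a terminal methylene through a double bond. As drawn, N6 and C7 stand three bonds apart, with C5 and C8 between them.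

The isopropenyl group then has N6 as its new partner in place of C8. At the saddle point, C5, N6, C7 and C8 form a ring of four atoms. C5-C8 rises to a double bond, and N6-C5 drops to a single bond. In the product, N6 has three carbon neighbours: its methyl group, C5 and C7. C8 is now a terminal methylene on C5.

B3LYP-D3(BJ)/def2-SVP, gas phase, for energies, geometries and harmonic frequencies alike; in this class one molecule passes through the saddle point, and both barriers count from the minimum at the reactant end of the path. To the electronic barrier is added the change in zero-point energy, the energy that a molecule's vibrations keep even at absolute zero. A correction of -2.4 kcal/mol leads from this step's barrier of 63.7 kcal/mol in electronic energy to 61.3 kcal/mol with zero-point energy. The class is counted over 281 steps: their median correction is -2.1 kcal/mol, and four in five of them fall between -3.2 kcal/mol and -1.4 kcal/mol; the step told here lies inside that range. The rule to carry over: electronic barrier less 2.1 kcal/mol gives the barrier with zero-point energy, within 1.1 kcal/mol for at least four in five counted steps. The rule's answer for this step is 61.6 kcal/mol, the calculated barrier 61.3 kcal/mol; they part by 0.3 kcal/mol: inside the margin.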